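`c1ccc(C[NH2+:9][BH3-:1])cc1.C[N:5]=[CH2:3]`

The question: what are the molecules of this step, and which bonds between its named atoms are new or gone? A benzyl group sits on N9 and a methyl group on N5 in the step as drawn, `c1ccc(C[NH2+:9][BH3-:1])cc1.C[N:5]=[CH2:3]>>c1ccc(C[NH:9][BH2:1])cc1.C[NH:5][CH3:3]`. The step drawn here, read from left to right, is a transfer of two hydrogens from an amine borane to an imine. On the left, the amine borane has N9 bonded to B1, to H9, to a second hydrogen and to the benzyl group, and N9 carries a formal positive charge. B1 carries a formal negative charge and three hydrogens, one of them H1. The imine has a double bond between N5 and C3; C3 is a methylene end with two hydrogens, and N5 bears no hydrogen. On the right stand two molecules with no formal charges. In one, N9 is bonded to B1, to the benzyl group and to one hydrogen, and B1 carries two hydrogens. The other is dimethylamine, in which N5 bears the former H9, its methyl group and C3, now a second methyl group that includes H1. H9 passes from N9 to N5: H9-N9 breaks and H9-N5 forms. H1 passes from B1 to C3: B1-H1 breaks and H1-C3 forms. C3-N5 drops to a single bond. One set of geometries, optimised at B3LYP-D3(BJ)/def2-SVP, serves both levels; reaction energies are differences between the separate, relaxed molecules of the two sides; the comparison is of electronic energies in the gas phase. From M06-2X/def2-TZVP to ωB97M-V/def2-TZVP this step's reaction energy goes from -29.7 kcal/mol to -28.5 kcal/mol; that is a shift of +1.2 kcal/mol. Over 127 counted steps of this class, the shift has a median of +1.2 kcal/mol, eight of ten from +0.8 kcal/mol to +1.6 kcal/mol; this step, one of those counted, lies inside that span. With a further step of this class in hand, add 1.2 kcal/mol to the value at M06-2X/def2-TZVP, and the result estimates that step's reaction energy at ωB97M-V/def2-TZVP, usually to within 0.4 kcal/mol, as far as that span reaches from the median; such a margin covers the move from one level to the other and says nothing of the error left at the second. Worked on this step, -29.7 kcal/mol plus 1.2 kcal/mol makes -28.5 kcal/mol: the value at ωB97M-V/def2-TZVP, to the tenth.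

How often such an estimate holds was counted on some computed cases of the class; for further cases it may hold less often.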